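Let us put the step on the board: `Clc1[c:2]([O-:7])nc(-c2ncc(cc2)NC(CCl)=O)nc1C.[CH3:1][Br:8]>>c1(nc(c(Cl)[c:2]([O:7][CH3:1])n1)C)-c1ncc(cc1)NC(CCl)=O.[Br-:8]`. On the left, O7 carries the formal negative charge and sits on the ring carbon C2, whose ring neighbours are a nitrogen and the carbon bearing chlorine. C1 is a methyl carbon, and Br8 is its one neighbour other than hydrogen. Between the two sides of the arrow, O7-C1 forms and C1-Br8 breaks. In kind, the step is a halide displacement at carbon by an aryloxide.

How high is the barrier between these two sides? And once we have a figure, which kind of energy is it, and from which zero do we count it?

We fix the convention first: the zero is the separate molecules, with gas-phase electronic energy, if nothing else is said. The neural network potential OrbMol v2 gave energies and coordinates. On that footing, the calculation gives this step a barrier that comes to 4.3 kcal/mol in electronic energy above the separate molecules. The path began from a single initial conformer.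

Now we go from the bare electronic energy to free energy. The treatment of low modes after Grimme gives each vibration an entropy between that of a harmonic oscillator and that of a free rotor, closer to the rotor the softer the vibration, and it leaves zero-point energy and enthalpy harmonic. For this saddle point, the free energy comes out as a barrier that comes to 16.2 kcal/mol in free energy (Grimme's treatment of low modes, at 298 K and 1 atm) above the isolated molecules. The barrier measured from the isolated molecules climbs by 11.9 kcal/mol once free energy replaces electronic energy.

Now the zero. Do we count from the substrate and the bromomethane apart, or from the minimum that the two form as partners? The second choice gives a barrier that comes to 14.0 kcal/mol in electronic energy above the two partners' complex. Counting from the partners' complex instead of the separated molecules adds 9.7 kcal/mol to the electronic barrier. Its free-energy counterpart is a barrier that comes to 15.5 kcal/mol in free energy above the two partners' complex. The potential approximates ωB97M-V with def2-TZVPD.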